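Let us draw what we have. On the left we put `Fc1c(F)c(F)c([N:3]=[N+:2]=[N-:4])c(F)c1F`, a benzene ring with five fluorines and an azide chain in the sixth position. The ring is bonded to N3, N2 is the middle nitrogen, and N4 is the terminal one with nothing else on it. On the right we put `C[C:9]#[C:7]c1ccoc1`, an alkyne with two different ends: C7 bears a furan ring and C9 bears a methyl group. Neither partner looks the same from its two ends, and the ends of one can meet the ends of the other in two ways.

Each way joins both ends of the azide chain to both alkyne carbons and closes a ring of five atoms, three nitrogens and two carbons. One way is path 2, drawn as `Fc1c(F)c(F)c([N:3]=[N+:2]=[N-:4])c(F)c1F.C[C:9]#[C:7]c1ccoc1>>C[c:9]1[n:4][n:2][n:3](-c2c(F)c(F)c(F)c(F)c2F)[c:7]1-c1ccoc1`. Here N3-C7 forms and N4-C9 forms. The other way is path 1, drawn as `Fc1c(F)c(F)c([N:3]=[N+:2]=[N-:4])c(F)c1F.C[C:9]#[C:7]c1ccoc1>>C[c:9]1[n:3](-c2c(F)c(F)c(F)c(F)c2F)[n:2][n:4][c:7]1-c1ccoc1`. Here N3-C9 forms and N4-C7 forms. The same two molecules enter both paths, and the difference lies in which nitrogen meets which carbon. In the product of path 2 the furan ring and the fluorinated ring stand on neighbouring ring atoms, C7 and N3. In the product of path 1 the methyl group takes that place, on C9 beside N3, and the furan ring stands on C7 beside N4.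

The forecaster reasoned that the fluorinated ring on N3 would sit more comfortably beside the small methyl group than beside the furan ring. The forecaster pictured the two rings having to twist against each other on path 2. The forecaster argued, mistakenly, that the empty orbital of the fluorinated azide would be concentrated on N3; in an azide that orbital is larger on the terminal nitrogen, N4. It thought that the filled orbital of the alkyne would have its larger lobe on C9. On that mistaken picture of the azide, matching those lobes should again favour the N3-C9 bond. The forecaster expected that path 1 would have the lower barrier.

Before any energy goes on the board, the level is ωB97M-V/def2-TZVP//B3LYP-D3(BJ)/def2-SVP in the gas phase, the energies are given in electronic energy and a barrier is counted from the separated molecules, unless something else is named. On the barriers themselves, the blind forecast that path 1 would have the lower barrier does not hold: the barrier in electronic energy above the separated molecules at ωB97M-V/def2-TZVP//B3LYP-D3(BJ)/def2-SVP in the gas phase on path 2, 18.2 kcal/mol, and that on path 1, 19.2 kcal/mol, are about the same. As for the distance between them, the barrier in electronic energy above the separated molecules at ωB97M-V/def2-TZVP//B3LYP-D3(BJ)/def2-SVP in the gas phase of path 1 and that of path 2 lie 1.0 kcal/mol apart, which counts as about the same. Path 2 and path 1 lie too close to name a winner.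

Where do the two paths end? The two product rings carry the same groups on different atoms. Over the whole step, the reaction energy in electronic energy between the separate, relaxed molecules of the two sides at ωB97M-V/def2-TZVP//B3LYP-D3(BJ)/def2-SVP in the gas phase on path 2, -70.4 kcal/mol, and that on path 1, -70.7 kcal/mol, are about the same.

Now we go back to the saddle points and look at what each path has done by then. For what comes now, by bond order is meant the Wiberg bond order in the IAO basis, by charge the IAO charge, at B3LYP-D3(BJ)/def2-SVP. On the position along the path, the transition state is early in both paths. The two paths are about the same in the mean share of their change in bond order that the two forming bonds have made, the charge on N3 and the charge on N4, all at the transition state.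

What differs between the two saddle points? One question is how evenly the two new bonds of each path move. In the calculation, the synchronicity at the transition state of path 2, 0.80, is smaller than that at the transition state of path 1, 0.87. The two alkyne carbons come up now, C7 with its furan ring and C9 with its methyl group. Path 2 shows a charge of -0.03 e on C7 at the transition state of path 2 beside a charge of -0.02 e on C9. Path 1 shows a charge of -0.06 e on C7 at the transition state of path 1 beside a charge of 0.01 e on C9.

One last pair of barriers belongs on the board. The barrier in electronic energy above the separated molecules at B3LYP-D3(BJ)/def2-SVP in the gas phase on path 1, 13.4 kcal/mol, is higher than that on path 2, 12.0 kcal/mol.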